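`CCC[C:2]([CH:4]=[CH2:3])=[CH2:5].N#C/[CH:7]=[CH:6]/Cl`

Six atoms form the ring in which the bonds change: C2, C3, C4 and C5 of the diene `[CH2:3]=[CH:4][C:2](=[CH2:5])CCC`, and C6 and C7 of `N#C/[CH:7]=[CH:6]/Cl`, the alkene that bears chlorine on C6 and the cyano group on C7. Two bonds form, C3-C6 and C5-C7. The product `CCC[C:2]1=[CH:4][CH2:3][C@@H:6](Cl)[C@H:7](C#N)[CH2:5]1` has its ring double bond between C2 and C4, with C3-C4, C2-C5 and C6-C7 as single bonds.

What is changed between the two reactions? Only the group on C2: a propyl group in `[CH2:3]=[CH:4][C:2](=[CH2:5])CCC`, a methyl group in `[CH2:3]=[CH:4][C:2](=[CH2:5])C`. C2 takes part in neither forming bond. It is bonded directly to C5, one end of the forming bond C5-C7, and C4 stands between C2 and C3, where C3-C6 forms. The group therefore sits next to an atom that gains a bond.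

Does a change at this position alter the height of the barrier, and in which direction? For the energies, energies are given in electronic energy at ωB97M-V/def2-TZVP//B3LYP-D3(BJ)/def2-SVP in the gas phase, unless something else is named, and a barrier is counted from the separated molecules. From the methyl member to the propyl member the barrier in electronic energy above the separated molecules at ωB97M-V/def2-TZVP//B3LYP-D3(BJ)/def2-SVP in the gas phase goes down by 1.4 kcal/mol, from 20.6 kcal/mol to 19.2 kcal/mol.

What do the two transition states look like? For this comparison, the bond orders are of Wiberg's kind, in the IAO basis and the charges are IAO charges, at B3LYP-D3(BJ)/def2-SVP. The forming bond beside the group is C5-C7, and C3-C6 lies at the other end of the diene. How far have these two bonds come in each member, what charge sits on C3, C5, C6 and C7, and how evenly do the bonds change? The two members are about the same in the mean share of their change in bond order that the two forming bonds have made, the charge on C3, the charge on C5, the charge on C6, the charge on C7 and the synchronicity, all at the transition state. As for the place of the saddle point along the path, the transition state is early in both members.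

Where does the step end? In the calculation, the reaction energy in electronic energy between the separate, relaxed molecules of the two sides at ωB97M-V/def2-TZVP//B3LYP-D3(BJ)/def2-SVP in the gas phase for the methyl member, -50.3 kcal/mol, and that for the propyl member, -50.9 kcal/mol, are about the same.

The geometries come from a second level, and there the barrier in electronic energy above the separated molecules at B3LYP-D3(BJ)/def2-SVP in the gas phase for the propyl member, 12.3 kcal/mol, is lower than that for the methyl member, 14.1 kcal/mol.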